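Methyl member: `C/[CH:3]=[CH:7]/[CH2:5][Si:2](F)(F)F>>C[C@H:3]([CH:7]=[CH2:5])[Si:2](F)(F)F`. Chloro member: `F[Si:2](F)(F)[CH2:5]/[CH:7]=[CH:3]/Cl>>F[Si:2](F)(F)[C@H:3](Cl)[CH:7]=[CH2:5]`. The pair shown is made of two reactions of a single class: from left to right as drawn, a 1,3-silyl shift of an allylsilane each time.

Both reactions share one skeleton: a three-carbon chain C5, C7, C3 and a trifluorosilyl group around silicon Si2. Left-hand side of each: the silyl group is bonded to the methylene end C5, and C3 is the alkene carbon at the other end of the chain. Right-hand side of each: an isomer with C5 as a terminal methylene and C3 as a branched carbon bearing the silyl group. Bonds, for both: Si2-C3 forms and Si2-C5 breaks; C5-C7 rises to a double bond and C7-C3 drops to a single bond. The one group that changes is the substituent on C3: a methyl group in the methyl member, a chloro group in the chloro member. So it stands directly on an atom whose bonds change, on both sides: on the left-hand side at the alkene end, on the right-hand side beside Si2.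

The same structures, those optimised in the gas phase, are used in both media; lower means further towards the negative; at 1.0 kcal/mol or less apart, two reaction energies are too close to call; a reaction energy is, for both members, the difference between the reactant and the product, each at its lowest located minimum, left-hand side subtracted from right-hand side; neither the kind of energy nor the level changes: each number is an electronic reaction energy at B3LYP-D3(BJ)/def2-SVP. The reaction energies in the gas phase are 3.6 kcal/mol (the methyl member) and 4.7 kcal/mol (the chloro member): the methyl member is lower in reaction energy by 1.1 kcal/mol. In a conductor-like polarizable continuum model of acetonitrile, 3.8 kcal/mol is computed as the reaction energy of the methyl member, 5.2 kcal/mol as that of the chloro member: a difference of 1.4 kcal/mol, and the methyl member lies lower. Run the chloro member's reaction forwards and the methyl member's backwards, on paper: the energy of that exchange is the chloro member's reaction energy less the methyl member's. The methyl member's reaction energy shifts by +0.2 kcal/mol between the gas phase and the conductor-like model of acetonitrile; the chloro member's shifts by +0.5 kcal/mol; with its sign, the difference is +1.1 kcal/mol before and +1.4 kcal/mol after the change, 0.3 kcal/mol apart. From 183 reactions of this class 241 pairs were formed and counted: a reaction energy shifts by 0.1 kcal/mol in the median, a difference by 0.2 kcal/mol (sizes only); eight in ten differences change by 0.5 kcal/mol at most; a lower member is named in the gas phase in 133 pairs; in the conductor-like model of acetonitrile that member stays lower in 122, gives way in none, and the call is too close in 11; this pair is part of that count. On a further pair from this class, the difference in the gas phase serves as the estimate in the conductor-like model of acetonitrile, to within 0.5 kcal/mol eight times out of ten; the lower member stays the lower in 122 of 133 pairs that can be ranked; single reaction energies are shifted no more than differences in this class: 0.1 kcal/mol against 0.2 kcal/mol in the median; what is measured is the change of medium, not the error of the continuum model. Carried over unchanged, this pair's difference would be off by 0.3 kcal/mol, within the 0.5 kcal/mol allowed; the ranking is the same both times: the methyl member lies lower in the gas phase and in the conductor-like model of acetonitrile.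

How often such an estimate holds was counted on some computed cases of the class; for further cases it may hold less often.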